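`Clc1ccccc1[C:6]([CH:10]=[C:3]=[O:7])=[O:4].C[CH:8]=[O:1]>>C[C@@H:8]1[O:4][C:6](c2ccccc2Cl)=[CH:10][C:3](=[O:7])[O:1]1`

`c1ccc(O[C:6]([CH:10]=[C:3]=[O:7])=[O:4])cc1.C[CH:8]=[O:1]>>C[C@@H:8]1[O:4][C:6](Oc2ccccc2)=[CH:10][C:3](=[O:7])[O:1]1`

The pair shown is made of two reactions of a single class: from left to right as drawn, a [4+2] cycloaddition of an alpha-oxoketene with a carbonyl compound to a 1,3-dioxin-4-one each time.

One change between the two: the group on C6. The 2-chlorophenyl member has a 2-chlorophenyl group there, the phenoxy member a phenoxy group. Left-hand side, both members: two separate molecules. One is the alpha-oxoketene, where the ketene unit O7-C3-C10 is joined to C6, and C6 carries the carbonyl oxygen O4. The other is acetaldehyde, with its carbonyl carbon C8 and oxygen O1. Right-hand side, both members: one molecule holding a six-membered ring. Going round it, the ring atoms are C8, O4, C6, C10, C3 and O1. Two bonds are new, O4-C8 and C3-O1. No connection between atoms is gone. C8-O1 drops to a single bond, and so does O4-C6. C10-C3 drops to a single bond as well, while C6-C10 rises to a double bond. Now the position of the group, on each side: it sits directly on C6, an atom whose bonds change. In the 2-chlorophenyl member, a carbon of the benzene ring is bonded to C6, and the chlorine stands further off, on the neighbouring ring carbon. In the phenoxy member, the group's oxygen is bonded to C6, and the benzene ring stands further off, behind that oxygen.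

The four reaction energies are electronic energies, computed for the gas phase; the structures of reactants and products were optimised once, at B3LYP-D3(BJ)/def2-SVP, and both levels use them; for both members the reaction energy is taken between the separate, relaxed molecules of the two sides, right-hand side less left-hand side; two reaction energies within 1.0 kcal/mol of each other are too close to call; otherwise the more negative one is named as the lower.

The reaction energies at B3LYP-D3(BJ)/def2-SVP are -34.1 kcal/mol (the 2-chlorophenyl member) and -22.0 kcal/mol (the phenoxy member), so that the 2-chlorophenyl member lies 12.1 kcal/mol lower.

At ωB97M-V/def2-TZVP, -32.6 kcal/mol is computed as the reaction energy of the 2-chlorophenyl member, -21.1 kcal/mol as that of the phenoxy member: a difference of 11.5 kcal/mol, and the 2-chlorophenyl member lies lower.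

The difference, the phenoxy member's reaction energy less the 2-chlorophenyl member's, is itself a reaction energy: that of a formal exchange, the phenoxy member's reaction run forwards and the 2-chlorophenyl member's run backwards.

On going from B3LYP-D3(BJ)/def2-SVP to ωB97M-V/def2-TZVP the reaction energy of the 2-chlorophenyl member shifts by +1.5 kcal/mol, the one of the phenoxy member by +0.9 kcal/mol; the difference was +12.1 kcal/mol and becomes +11.5 kcal/mol: a change of 0.6 kcal/mol.

For 824 pairs from 468 reactions of the class, a reaction energy shifts by 1.3 kcal/mol in the median, a difference by 0.6 kcal/mol (sizes only); eight in ten differences change by 1.4 kcal/mol at most; a lower member can be named at B3LYP-D3(BJ)/def2-SVP in 551 pairs: at ωB97M-V/def2-TZVP the same member is lower in 472, the other in 1, and the call is too close in 78; that count includes this pair.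

Given a further pair from this class, the difference at B3LYP-D3(BJ)/def2-SVP serves as the estimate at ωB97M-V/def2-TZVP, to within 1.4 kcal/mol eight times out of ten; of the 551 ranked pairs the ranking survives in 472; one reaction energy alone shifts by 1.3 kcal/mol in the median, at least double the 0.6 kcal/mol of a difference; agreement between the two settings is counted; the accuracy of either level is a separate matter.

The rule, applied to this pair, misses by 0.6 kcal/mol, within the 1.4 kcal/mol allowed; the 2-chlorophenyl member stays the lower member, at B3LYP-D3(BJ)/def2-SVP and at ωB97M-V/def2-TZVP.

How often such an estimate holds was counted on some computed cases of the class; for further cases it may hold less often.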